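Two molecules are drawn, `C[c:5]1o[c:4](C)[cH:6][cH:7]1` and `N#Cc1cccc([CH:9]=[O:8])c1`, and the first thing to check is what stands on the atoms that are to react. In the five-membered ring, C4 and C5 each carry a methyl group, and each is bonded to the ring oxygen. Beside them stand C6 and C7, each with one hydrogen: C6 is bonded to C4, C7 is bonded to C5, and C6 and C7 are joined to each other. In the second molecule, C9 carries one hydrogen and a benzene ring and is doubly bonded to O8. The cyano group stands on that benzene ring, in the meta position relative to C9.

What has to change? The drawn reaction is `C[c:5]1o[c:4](C)[cH:6][cH:7]1.N#Cc1cccc([CH:9]=[O:8])c1>>C[C@:5]12O[C@:4](C)([CH:6]=[CH:7]1)[O:8][C@H:9]2c1cccc(C#N)c1`. C5-C9 forms and C4-O8 forms. C9-O8 drops to a single bond, C7-C6 rises to a double bond, and C5-C7 and C6-C4 each drop to a single bond. The ring oxygen stays in place as a bridge between C4 and C5.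

Where, then, is the fork, if the same bonds change on both routes? It lies at C9, which becomes a stereocentre. The exo path ends in `C[C@:4]12[CH:6]=[CH:7][C@:5](C)(O1)[C@H:9](c1cccc(C#N)c1)[O:8]2` and the endo path in `C[C@:4]12[CH:6]=[CH:7][C@:5](C)(O1)[C@@H:9](c1cccc(C#N)c1)[O:8]2`, and the two drawings differ in the configuration at C9. On both paths the reacting atoms form a ring of six atoms at the transition state.

What could decide between two routes that share every changing bond? The forecaster reasoned that an aryl ring on C9 would offer the diene little stabilising overlap in the endo arrangement. It argued that the two-carbon bridge with its hydrogens would take up more room than the single ether oxygen. It thought that the methyl group on C5 would press on whichever group of C9 lay on its side. The forecaster judged that the flat ring would escape those hydrogens in the exo arrangement. The forecaster expected that the exo path would have the lower barrier.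

Unless something else is named, an energy here is an electronic energy at ωB97M-V/def2-TZVP on geometries from B3LYP-D3(BJ)/def2-SVP in the gas phase and a barrier is counted from the separated molecules. On the two barriers, the blind forecast that the exo path would have the lower barrier does not hold: the barrier in electronic energy above the separated molecules at ωB97M-V/def2-TZVP//B3LYP-D3(BJ)/def2-SVP in the gas phase on the exo path, 19.6 kcal/mol, and that on the endo path, 18.7 kcal/mol, are about the same.

How wide is the gap, put as one figure? The barrier in electronic energy above the separated molecules at ωB97M-V/def2-TZVP//B3LYP-D3(BJ)/def2-SVP in the gas phase of the endo path and that of the exo path lie 0.9 kcal/mol apart, which counts as about the same. Can the two paths be told apart on these numbers? The endo path and the exo path lie too close to name a winner.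

A measure is needed for the next question: by bond order is meant the Wiberg bond order in the IAO basis, at B3LYP-D3(BJ)/def2-SVP. Where do the saddle points stand on the way from the separated molecules to the products? The transition state is central in both paths. Does anything in the changing bonds tell the two saddle points apart? The two paths are about the same in the mean share of their change in bond order that the two forming bonds have made, the share of its change in bond order that C5-C9 has made, the share of its change in bond order that C4-O8 has made and the synchronicity, all at the transition state.

Does the configuration at C9 show up in the energy of the products? The first drawing comes to a reaction energy of -1.0 kcal/mol in electronic energy between the separate, relaxed molecules of the two sides at ωB97M-V/def2-TZVP//B3LYP-D3(BJ)/def2-SVP in the gas phase on the exo path. The second drawing comes to a reaction energy of -1.1 kcal/mol in electronic energy between the separate, relaxed molecules of the two sides at ωB97M-V/def2-TZVP//B3LYP-D3(BJ)/def2-SVP in the gas phase on the endo path. Set side by side, the reaction energy in electronic energy between the separate, relaxed molecules of the two sides at ωB97M-V/def2-TZVP//B3LYP-D3(BJ)/def2-SVP in the gas phase on the exo path, -1.0 kcal/mol, and that on the endo path, -1.1 kcal/mol, are about the same.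

One question remains: how far do the barriers hang on the method? The geometry method, on its own, comes to a barrier of 19.4 kcal/mol in electronic energy above the separated molecules at B3LYP-D3(BJ)/def2-SVP in the gas phase on the exo path. For the rival path it comes to a barrier of 18.4 kcal/mol in electronic energy above the separated molecules at B3LYP-D3(BJ)/def2-SVP in the gas phase on the endo path.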